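`C/[CH:9]=[CH:8]/[CH:6]=[CH:4]/C=O.C[CH:7]=[O:1]>>C[C@@H:9]1[CH:8]=[CH:6][C@H:4](C=O)[C@@H:7](C)[O:1]1`

`CO/[CH:4]=[CH:6]/[CH:8]=[CH:9]/C.C[CH:7]=[O:1]>>CO[C@@H:4]1[CH:6]=[CH:8][C@H:9](C)[O:1][C@H:7]1C`

The two reactions shown share their class: either one, taken from left to right as drawn, is a hetero-Diels-Alder reaction of a diene with a heterodienophile.

The one group that changes stands on C4: the formyl member carries a formyl group there, bonded through its carbon, and the methoxy member carries a methoxy group, bonded through its oxygen. On the left-hand side of each reaction stand two separate molecules: an open-chain diene with the double bonds C4-C6 and C8-C9, joined by the single bond C6-C8, and the heterodienophile, whose carbonyl double bond is C7-O1. The right-hand side of each reaction is one molecule, a six-membered ring of the atoms C4, C6, C8, C9, O1 and C7. This ring holds two bonds absent from the left-hand side. C4-C7 is a new bond from one diene end to the carbonyl carbon, and C9-O1 is a new bond from the other diene end to the carbonyl oxygen. No bond between two atoms is gone outright. C4-C6 drops to a single bond, C8-C9 drops to a single bond, C7-O1 drops to a single bond, and C6-C8 rises to a double bond. In both members the changed group sits on an atom whose bonds change. On the left-hand side C4 is a diene end; on the right-hand side C4 is a ring carbon bonded to C6 and C7.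

The level B3LYP-D3(BJ)/def2-SVP and electronic energy are common to the four reaction energies; the same structures, those optimised in the gas phase, are used in both media; one definition serves both members: right-hand side less left-hand side, taken between the separate, relaxed molecules of the two sides; lower means further towards the negative; at 1.0 kcal/mol or less apart, two reaction energies are too close to call. The reaction energies in the gas phase are -18.5 kcal/mol (the formyl member) and -19.6 kcal/mol (the methoxy member); the difference comes to 1.1 kcal/mol, and the lower value belongs to the methoxy member. In a conductor-like polarizable continuum model of toluene, -16.3 kcal/mol is computed as the reaction energy of the formyl member, -17.9 kcal/mol as that of the methoxy member, so that the methoxy member lies 1.6 kcal/mol lower. On paper, the methoxy member's reaction forwards and the formyl member's backwards add up to an exchange, whose energy is the methoxy member's reaction energy less the formyl member's. Putting the conductor-like model of toluene in place of the gas phase shifts the formyl member's reaction energy by +2.2 kcal/mol and the methoxy member's by +1.7 kcal/mol; with its sign, the difference is -1.1 kcal/mol before and -1.6 kcal/mol after the change, 0.5 kcal/mol apart. For 479 pairs from 470 reactions of the class, one reaction energy shifts by 1.1 kcal/mol and a pair's difference by 0.3 kcal/mol (median sizes); in eight pairs out of ten the difference changes by 0.7 kcal/mol at most; of 337 pairs with a lower member in the gas phase, that member is still the lower in the conductor-like model of toluene in 324, the other one in none, and the call is too close in 13; this pair is part of that count. For a pair of the class that was not counted, the difference in the conductor-like model of toluene can be put equal to the one in the gas phase, a rule that is off by 0.7 kcal/mol or less eight times out of ten; the ranking is kept in 324 of 337 ranked pairs; for a single reaction energy the median shift is 1.1 kcal/mol, two times the difference's 0.3 kcal/mol or more; the 0.7 kcal/mol reflects how the differences scatter, not how accurate the continuum model is. This pair: a change of 0.5 kcal/mol in the difference, within the 0.7 kcal/mol that covers eight pairs in ten; in the gas phase as in the conductor-like model of toluene, the lower reaction energy belongs to the methoxy member.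

How often such an estimate holds was counted on some computed cases of the class; for further cases it may hold less often.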